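A: Read the groups off the drawing: `N#CC[C@H:6]1[CH2:8][CH2:5][C:3]1=O>>N#CC[CH:6]=[C:3]=O.[CH2:8]=[CH2:5]`.

A: C3 is the carbonyl carbon, so it bears the oxygen and no hydrogen. C6, its neighbour in the ring, bears one hydrogen and the cyanomethyl group. The cyano group hangs on a methylene link and stands on no ring atom itself. C5, the other neighbour of C3, is a methylene carbon, and C8, also a methylene carbon, closes the ring between C5 and C6.

B: What kind of ring is that, and what stands on the right of the arrow?

A: The reactant, `N#CC[C@H]1CCC1=O`, is a cyclobutanone: four carbons in one ring, one of them the ketone carbon. On the right stand two molecules, the ketene `N#CCC=C=O` and ethene, `C=C`.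

B: Which atoms end up where?

A: C3 and C6 stay bonded and pass into the ketene, along with the oxygen and the cyanomethyl group. C5 and C8 stay bonded and become the two methylene ends of ethene.

B: So the ring is cut across, at two opposite bonds?

A: Yes. C6-C8 breaks and C5-C3 breaks, and these two bonds share no atom. C6-C3 rises to a double bond, and C8-C5 rises to a double bond. The carbon-oxygen double bond stays as drawn, so C3 ends up with two double bonds, the cumulated pair of the ketene.

B: Does any hydrogen move?

A: None does. C6 keeps its one hydrogen, and C5 and C8 keep two each. The cyanomethyl group passes through unchanged. Every species on both sides is neutral as drawn.

B: How high is the barrier to this ring cleavage?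

A: Energies are electronic, at B3LYP-D3(BJ)/def2-SVP; the barrier is counted from the minimum at the reactant end of the path; each number in a solvent rests on single points at the gas-phase geometries and is set against the gas phase; 0.5 kcal/mol or less counts as about the same. The calculation finds a barrier of 50.3 kcal/mol in the gas phase.

B: The conductor-like model lowers the barrier by 0.9 kcal/mol in acetonitrile and lowers it by 0.5 kcal/mol in toluene: the second counts as about the same as in the gas phase.

A: SMD leaves the barrier unchanged to the tenth of a kcal/mol in acetonitrile and raises it by 0.3 kcal/mol in toluene: both count as about the same as in the gas phase.

B: The two continuum models part most for acetonitrile: SMD gives a barrier 0.9 kcal/mol higher than the conductor-like model.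

A: By charge is meant the IAO charge. The labelled atoms are the ring carbons of the reactant as drawn, C3, C5, C6 and C8: C6-C8 breaks, C5-C3 breaks, C6-C3 rises to a double bond and C8-C5 rises to a double bond. Signs aside, the labelled atoms bear about as much charge at the transition state as at the reactant end of the path. In every 100 steps computed alike whose labelled atoms bear about as much charge, signs aside, at the transition state, acetonitrile in the conductor-like model lowers the barrier in 51, raises it in 16 and leaves it about the same in 33: this step belongs to the 51 with the lower barrier; in SMD acetonitrile leaves this step's barrier about the same.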